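`C[C@H:8]1[C:1](c2ccc(Br)cc2)=[CH:4][CH2:5][S:7]1(=O)=O`

C8-S7 and C5-S7 are the two bonds that have to break in `C[C@H:8]1[C:1](c2ccc(Br)cc2)=[CH:4][CH2:5][S:7]1(=O)=O>>C/[CH:8]=[C:1](\c1ccc(Br)cc1)[CH:4]=[CH2:5].O=[S:7]=O`, and no bond has to be made. Both of them join S7 to a ring carbon. C8 carries the methyl group, C1 carries the bromophenyl group, and C5 is the methylene end of the ring.

As drawn, from left to right, this step is a cheletropic loss of sulfur dioxide from a 3-sulfolene to a diene.

What changes among the carbons? The ring of `C[C@H:8]1[C:1](c2ccc(Br)cc2)=[CH:4][CH2:5][S:7]1(=O)=O` has five atoms, and it opens once sulfur has left with its two oxygens as `O=S=O`. Four carbons remain in a chain in `[CH2:5]=[CH:4]/[C:1](=[CH:8]/C)c1ccc(Br)cc1`. C1-C4 drops to a single bond, while C8-C1 and C4-C5 each rise to a double bond.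

How high is the saddle point that lies between these two ends? Barriers are counted from the reactant at its lowest located minimum; unless something else is named they are given in electronic energy, in the gas phase, at ωB97M-V/def2-TZVP//B3LYP-D3(BJ)/def2-SVP. On this count the calculation finds a barrier in electronic energy above the reactant at its lowest located minimum at ωB97M-V/def2-TZVP//B3LYP-D3(BJ)/def2-SVP in the gas phase that comes to 32.7 kcal/mol.

From where else can the climb be counted? The reactant is one molecule, so there is no pair of separated partners to start from. The path that leaves the saddle point toward the reactant ends in a minimum, however, and that minimum is a starting point of its own. From that point the calculation has a barrier in electronic energy above the minimum at the reactant end of the path at ωB97M-V/def2-TZVP//B3LYP-D3(BJ)/def2-SVP in the gas phase that comes to 32.7 kcal/mol.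

What becomes of the number when the structures stay as they are and only the level of the energy changes? With the saddle point and the minima on both sides kept as optimised at B3LYP-D3(BJ)/def2-SVP, the barrier in electronic energy above the reactant at its lowest located minimum in the gas phase comes to 20.2 kcal/mol at B3LYP-D3(BJ)/def2-SVP, 23.2 kcal/mol at B3LYP/6-31G(d), 22.8 kcal/mol at B3LYP-D3(BJ)/6-31G(d), 32.8 kcal/mol at ωB97X-D/def2-TZVP and 32.7 kcal/mol at ωB97M-V/def2-TZVP.

How large is each shift against the level of the geometries? Going from B3LYP-D3(BJ)/def2-SVP to B3LYP/6-31G(d)//B3LYP-D3(BJ)/def2-SVP, in electronic energy in the gas phase, raises the barrier, counted from the reactant at its lowest located minimum, by 3.0 kcal/mol. In a second comparison, going from B3LYP-D3(BJ)/def2-SVP to B3LYP-D3(BJ)/6-31G(d)//B3LYP-D3(BJ)/def2-SVP, in electronic energy in the gas phase, raises the barrier, counted from the reactant at its lowest located minimum, by 2.6 kcal/mol. Finally, going from B3LYP-D3(BJ)/def2-SVP to ωB97X-D/def2-TZVP//B3LYP-D3(BJ)/def2-SVP, in electronic energy in the gas phase, raises the barrier, counted from the reactant at its lowest located minimum, by 12.7 kcal/mol.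

Where does the step lead, once the diene and `O=S=O` have formed?

The step has a 2.5 kcal/mol reaction energy in electronic energy between the minima at the two ends of the path at B3LYP-D3(BJ)/def2-SVP in the gas phase.

It also has a 14.9 kcal/mol reaction energy in electronic energy between the minima at the two ends of the path at ωB97M-V/def2-TZVP//B3LYP-D3(BJ)/def2-SVP in the gas phase.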